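Start with what is drawn and nothing else: `C[CH:5]=[O:9].[H]/N=[C:2](/C)[CH2:3]C>>[H]/N=[C:2](/C)[O:9][CH:5](C)[CH2:3]C`. On the left, C2 carries three things: the nitrogen with its hydrogen, a methyl group, and C3, the methylene end of an ethyl group. C5 in the aldehyde carries a methyl group and a hydrogen, and its double bond goes to O9. On the right, C2 keeps its nitrogen and its methyl group but holds O9 in place of C3, while C5 bears O9, C3, its methyl group and its hydrogen. So the ethyl group has moved from C2 to C5. Two bonds must form, C3-C5 and C2-O9; one must break, C3-C2; and C5-O9 drops to a single bond. The reacting atoms C2, C3, C5 and O9 make a ring of four atoms at the transition state.

What should such a move cost? The forecaster reasoned that C3 would have to be carried across with its bonding electrons and no lone pair to ease the passage. It concluded that the transfer would be costly. The forecaster expected O9 to reach for C2 at the start of the change, since it pictured C2 as the electron-poor end. It thought the weakened C3-C2 bond would only then let the ethyl group swing over to C5. The forecaster concluded that C2-O9 would change before C3-C5 and that the path would run in two stages. It expected the transition state to be central, near the midpoint of the overall change.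

Now the calculation. Bond orders are Wiberg bond orders in the IAO basis. What follows is electronic energy at B3LYP-D3(BJ)/def2-SVP in the gas phase wherever nothing else is named, with each barrier counted from the complex of the two partners.

Look at C3-C2 itself: how much of it stands, and how far apart are the atoms of C3-C5 and C2-O9? At 1% of the stretch of the path in which the bonds change the electronic energy at B3LYP-D3(BJ)/def2-SVP in the gas phase is 37.1 kcal/mol above the complex of the two partners, with C3-C5 at 2.55 Å (bond order 0.03), C2-O9 at 2.31 Å (0.03), C3-C2 at 1.72 Å (0.90).

Where does the transition state lie? The transition state lies at 48% of the stretch of the path in which the bonds change. As to its position by bond change, the blind forecast that the transition state would be central holds: the three forming and breaking bonds have made 46% of their change in bond order at the transition state, on average: by that measure (under 40% early, over 60% late) it is central; where it lies on the way, in per cent of the stretch, is another measure.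

How high is that saddle point? The calculation gives a barrier in electronic energy above the complex of the two partners at ωB97M-V/def2-TZVP//B3LYP-D3(BJ)/def2-SVP in the gas phase that comes to 94.1 kcal/mol. The path itself carries a barrier in electronic energy above the complex of the two partners at B3LYP-D3(BJ)/def2-SVP in the gas phase that comes to 89.7 kcal/mol. The blind forecast of 52.0 kcal/mol for the barrier in electronic energy above the complex of the two partners at B3LYP-D3(BJ)/def2-SVP in the gas phase lies 37.7 kcal/mol under the calculated value.

Do C3-C2 and C2-O9 keep pace? Along the path C2-O9 lags behind C3-C2. Bond by bond, C3-C2 is half changed at 39% of the stretch of the path in which the bonds change, and C2-O9 is half changed at 61% of that stretch. The forecast that O9 would reach for C2 before C3-C2 gave way does not hold. On the sequence of the two forming bonds, the blind forecast that C2-O9 would change before C3-C5 along the path stays open: the calculation does not settle it. The forecast that the path would run in two stages does not hold: along the path the bonds change in one stage.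

What is left of C3-C2 at the last point of the stretch? At 97% of the stretch of the path in which the bonds change the electronic energy at B3LYP-D3(BJ)/def2-SVP in the gas phase is 19.5 kcal/mol above the complex of the two partners, with C3-C5 at 1.69 Å (bond order 0.95), C2-O9 at 1.47 Å (0.91), C3-C2 at 2.54 Å (0.01). At 97% of that stretch the path is not yet at its end: the energy there lies 31.9 kcal/mol above the minimum at the product end of the path. The path closes with a reaction energy of -12.4 kcal/mol in electronic energy between the minima at the two ends of the path at B3LYP-D3(BJ)/def2-SVP in the gas phase.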